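The forecaster could see the structures of both molecules, the bonds that change, the level of theory, the medium and the questions asked; it could see no number of the calculation.

The reaction as drawn is `c1ccc([N-:3][N+:8]#[CH:5])cc1.C[C:2]#[C:6]c1ccoc1>>C[c:2]1[n:3](-c2ccccc2)[n:8][cH:5][c:6]1-c1ccoc1`. The step drawn here, read from left to right, is a 1,3-dipolar cycloaddition of a nitrile imine to an alkyne. Partner A is `[CH:5]#[N+:8][N-:3]c1ccccc1`, which bears N3, C5 and N8, and partner B is `C[C:2]#[C:6]c1ccoc1`, which bears C2 and C6. In partner A, C5 carries one hydrogen and is triply bonded to N8, which bears a formal positive charge. N8 is singly bonded to N3, which bears a formal negative charge and the phenyl ring. In partner B, C2 and C6 are joined by a triple bond; C2 carries the methyl group and C6 carries the furan ring. Two bonds form, C5-C6 and N3-C2. The product is a five-membered ring of N3, N8, C5, C6 and C2, with the phenyl ring on N3, the methyl group on C2, the furan ring on C6 and the hydrogen on C5.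

From these structures the forecaster reasoned that C5 would be exposed and reactive because it carries only hydrogen. It judged that partner A should be among the more reactive molecules of its kind. The forecaster assumed that bringing two molecules together should add a free-energy cost on top of the electronic barrier. It guessed its figure for the free-energy barrier from that cost and from the reactivity of partner A. The forecaster reasoned that the furan ring would push electron density toward C2 and leave C6 the better acceptor for C5. It reasoned that N3-C2 should stay the longer contact because it joins the phenyl-bearing nitrogen to the methyl-bearing carbon. The forecaster concluded that a strongly exergonic ring closure should have an early transition state. It expected C5-C6 and N3-C2 both to stay stretched there, and it guessed a length for each.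

What does the saddle point look like? The optimised structure has a single imaginary frequency of 376i cm-1. The path has a single stage, and the reacting atoms form a ring of five atoms at its saddle point. Of the stretching of the two forming bonds in the imaginary mode, C5-C6 makes up 80%.

How far apart do the reacting atoms stand? The optimised geometry places C5-C6 at 2.27 Å at the transition state. The forecast of 2.20 Å for C5-C6 proved 0.07 Å too short, which counts as a hit. The new bond settles at C5-C6 at 1.42 Å at the product end of the path. The companion contact stands at N3-C2 at 2.52 Å at the transition state. The forecast of 2.55 Å for N3-C2 proved 0.03 Å too long, which counts as a hit. This new bond settles at N3-C2 at 1.38 Å at the product end of the path.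

How far have the two new bonds come at the saddle point? The charges are IAO charges and the bond orders are of Wiberg's kind, in the IAO basis, at B3LYP-D3(BJ)/def2-SVP. The calculation assigns a C5-C6 bond order of 0.24 at the transition state and an N3-C2 bond order of 0.16. C5-C6 has made 19% of its change in bond order, and N3-C2 has made 13% of its change in bond order. On average the two forming bonds stand at 16% of their change in bond order. The blind forecast that the transition state would be early holds: the saddle point is early.

What of the bonds already present in the two partners? At the saddle point they carry an N8-N3 bond order of 1.40 at the transition state, a C5-N8 bond order of 2.15 and a C6-C2 bond order of 2.50.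

The energies rest on one convention: unless the sentence names something else, read every energy as free energy (low modes after Grimme, 1 M) at ωB97M-V/def2-TZVP on geometries from B3LYP-D3(BJ)/def2-SVP in the gas phase and every barrier as measured from the separated molecules. How do the orbitals of the two partners line up? The gap from the HOMO of partner A to the LUMO of partner B at B3LYP-D3(BJ)/def2-SVP, 5.6 eV, is larger than the gap from the HOMO of partner B to the LUMO of partner A at B3LYP-D3(BJ)/def2-SVP, 4.6 eV.

How does the step look from end to end? The calculation assigns it a reaction energy of -87.7 kcal/mol in free energy (low modes after Grimme, 1 M) between the separate, relaxed molecules of the two sides at ωB97M-V/def2-TZVP//B3LYP-D3(BJ)/def2-SVP in the gas phase.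

The saddle point can also be taken apart partner by partner: the 11.1 kcal/mol of electronic energy to distort partner A, the 7.9 kcal/mol of electronic energy to distort partner B and the electronic interaction energy of -11.6 kcal/mol between them add up to the barrier of 7.4 kcal/mol in electronic energy above the separated molecules at B3LYP-D3(BJ)/def2-SVP in the gas phase. The step then has a barrier of 23.2 kcal/mol in free energy (low modes after Grimme, 1 M) above the separated molecules at ωB97M-V/def2-TZVP//B3LYP-D3(BJ)/def2-SVP in the gas phase. The blind forecast of 19.0 kcal/mol for the barrier in free energy (low modes after Grimme, 1 M) above the separated molecules at ωB97M-V/def2-TZVP//B3LYP-D3(BJ)/def2-SVP in the gas phase proved 4.2 kcal/mol too low.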